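`[CH2:9]=[NH+:5][CH2-:3].C[CH:8]=[CH2:1]>>C[C@@H:8]1[CH2:3][NH:5][CH2:9][CH2:1]1`

`[CH2:9]=[NH+:5][CH2-:3].CC(=O)N[CH:8]=[CH2:1]>>CC(=O)N[C@H:8]1[CH2:3][NH:5][CH2:9][CH2:1]1`

The pair shown is made of two reactions of a single class: each time, from left to right as drawn, a 1,3-dipolar cycloaddition of an azomethine ylide to an alkene.

Both members start from the same azomethine ylide, the chain C9, N5, C3, with a positive formal charge on N5 and a negative one on C3. Its partner on the left-hand side is an alkene, C8 doubly bonded to C1, and C1 is a bare methylene end in each case. The right-hand side of each reaction is a single neutral molecule, a saturated five-membered ring of C8, C3, N5, C9 and C1. That ring has two bonds absent from the left-hand side: C9-C1 and C3-C8. The double bonds are gone: C9-N5 drops to a single bond, and C1-C8 drops to a single bond. The one changed group stands on C8: a methyl group in the methyl member, and in the acetamido member an acetamido group attached through its nitrogen. On both sides of each reaction it sits directly on C8, an atom whose bonds change.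

Lower means further towards the negative; at 1.0 kcal/mol or less apart, two reaction energies are too close to call; the four numbers rest on the structures optimised at B3LYP-D3(BJ)/def2-SVP; right-hand side less left-hand side, taken between the separate, relaxed molecules of the two sides: that is either member's reaction energy; what is compared throughout is the electronic reaction energy in the gas phase.

At B3LYP-D3(BJ)/def2-SVP the reaction energy of the methyl member is -65.7 kcal/mol and that of the acetamido member -64.1 kcal/mol; the difference comes to 1.6 kcal/mol, and the lower value belongs to the methyl member.

At ωB97M-V/def2-TZVP the methyl member shows a reaction energy of -72.0 kcal/mol, the acetamido member one of -71.2 kcal/mol: a difference of 0.8 kcal/mol, too close to call.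

The acetamido member's reaction energy less the methyl member's equals the energy of an exchange on paper, in which the acetamido member's reaction runs forwards and the methyl member's backwards.

From B3LYP-D3(BJ)/def2-SVP to ωB97M-V/def2-TZVP, -6.3 kcal/mol is the shift of the methyl member's reaction energy and -7.1 kcal/mol that of the acetamido member's; the difference was +1.6 kcal/mol and becomes +0.8 kcal/mol: a change of 0.8 kcal/mol.

In this class, where 603 pairs of 487 reactions are counted, signs aside, the median is 6.5 kcal/mol for a reaction energy's shift and 0.8 kcal/mol for a difference's change, and 1.4 kcal/mol bounds the change in eight pairs out of ten; 488 pairs can be ranked at B3LYP-D3(BJ)/def2-SVP, and at ωB97M-V/def2-TZVP the ranking is unchanged in 442, reversed in 2 and lost, as too close, in 44; this pair was itself counted for the class.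

On a further pair from this class, no correction is applied: the difference at B3LYP-D3(BJ)/def2-SVP is taken over at ωB97M-V/def2-TZVP, and eight times out of ten that misses by 1.4 kcal/mol or less; of the 488 ranked pairs the ranking survives in 442; single reaction energies are shifted at least twice as much, 6.5 kcal/mol against 0.8 kcal/mol in the median; the 1.4 kcal/mol reflects how the differences scatter, not how accurate either level is.

Held against that rule, this pair's difference changes by 0.8 kcal/mol, within the rule's 1.4 kcal/mol; the ranking that can be given at B3LYP-D3(BJ)/def2-SVP, with the methyl member lower, is too close to call at ωB97M-V/def2-TZVP.

How often such an estimate holds was counted on some computed cases of the class; for further cases it may hold less often.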